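Question: for the step `C[S:5]C.Clc1ccc([C:7](=[O:9])[O:3][OH:4])cc1>>C[S:5](C)=[O:4].Clc1ccc([C:7]([OH:9])=[O:3])cc1`, which bonds change, in what sequence, and how high is the barrier?

S5 in `C[S:5]C` bears two methyl groups. In `Clc1ccc([C:7](=[O:9])[O:3][OH:4])cc1`, a peroxy chain runs from C7 through O3 to O4, and O4 carries H4. C7 also bears the carbonyl oxygen O9 and a phenyl ring with a chlorine atom para to C7. The products as drawn are `C[S:5](C)=[O:4]`, with O4 double-bonded to S5, and `Clc1ccc([C:7]([OH:9])=[O:3])cc1`, with the former H4 bonded to O9 and O3 double-bonded to C7. The step drawn here, read from left to right, is an oxidation of a sulfide or thiophene at sulfur by a peracid.

S5-O4 forms and H4-O9 forms, while O4-H4 breaks and O4-O3 breaks. In the same step, O3-C7 rises to a double bond and C7-O9 drops to a single bond.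

From these structures one would expect S5 to push its lone pair into the O4-O3 bond, with H4 moving over to O9 in the same event. The forecaster reasoned that the chlorinated ring would make the departing fragment a better leaving group and would bring the barrier down. The forecaster argued that O4-O3 would be the defining event, and it expected H4-O9 to change after O4-O3 because H4 should already be close to O9 in the complex. It pictured a path that would run in two stages, with oxygen transfer and then the shift of H4. It judged that the transition state would be central, since S5-O4 and O4-O3 should both be partly developed there.

The calculation now takes over. Barriers are counted from the complex of the two partners; unless something else is named they are given in electronic energy, in the gas phase, at B3LYP-D3(BJ)/def2-SVP. Throughout, the bond orders are of Wiberg's kind, in the IAO basis.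

Where does the transition state lie? The transition state lies at 38% of the stretch of the path in which the bonds change. For the bonds around O4, 38% into the stretch of the path in which the bonds change, the electronic energy at B3LYP-D3(BJ)/def2-SVP in the gas phase stands at 12.0 kcal/mol above the complex of the two partners; S5-O4 is 2.16 Å long (bond order 0.44), H4-O9 is 1.68 Å long (0.13), O4-H4 is 1.00 Å long (0.73), O4-O3 is 1.81 Å long (0.52). Comparing the bonds at this point, at the transition state, O4-O3 is further along than H4-O9. The blind forecast that the transition state would be central does not hold: judged by how far the bond changes have come at the transition state, 26% on average (under 40% early, over 60% late), the transition state is early; the per cent of the stretch says where it lies on the way, which is another measure.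

The height of this saddle point comes out as an 18.6 kcal/mol barrier in electronic energy above the complex of the two partners at ωB97M-V/def2-TZVP//B3LYP-D3(BJ)/def2-SVP in the gas phase. The path itself has a 12.0 kcal/mol barrier in electronic energy above the complex of the two partners at B3LYP-D3(BJ)/def2-SVP in the gas phase. The blind forecast of 13.0 kcal/mol for the barrier in electronic energy above the complex of the two partners at B3LYP-D3(BJ)/def2-SVP in the gas phase came out 1.0 kcal/mol too high, which counts as a hit.

Do the bonds change together or one after the other? The blind forecast that the path would run in two stages does not hold: along the path the bonds change in one stage. O4-O3 is half changed at 41% of the stretch of the path in which the bonds change, and H4-O9 is half changed at 89% of that stretch. Turning to the sequence of the bonds, the blind forecast that O4-O3 would change before H4-O9 along the path holds: along the path H4-O9 lags behind O4-O3. Along the path H4-O9 and O4-H4 change together.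

For H4 and its bonds to O4 and O9, 98% into the stretch of the path in which the bonds change, the electronic energy at B3LYP-D3(BJ)/def2-SVP in the gas phase stands at 14.6 kcal/mol below the complex of the two partners; S5-O4 is 1.62 Å long (bond order 1.05), H4-O9 is 1.14 Å long (0.58), O4-H4 is 1.43 Å long (0.28), O4-O3 is 2.30 Å long (0.03). The point at 98% of that stretch is not the path's end: its energy stands 31.4 kcal/mol above the minimum at the product end of the path. The step has a -46.0 kcal/mol reaction energy in electronic energy between the minima at the two ends of the path at B3LYP-D3(BJ)/def2-SVP in the gas phase. A basis as small as def2-SVP describes oxidised sulfur poorly. On the same geometries the more reliable ωB97M-V/def2-TZVP gives this step a reaction energy of -56.2 kcal/mol.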